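Draw the ring ketone `CC[C:2]1=[CH:7][CH2:6][C:1](=[O:9])[C@@H:4]1C` and look at what sits around the carbonyl. C1 carries the oxygen O9, the only atom in the molecule that is neither carbon nor hydrogen. C1 has a ring neighbour on each side. C6 is a plain methylene, with two hydrogens and nothing else. C4 bears one methyl group and one hydrogen. C4 is joined to C2, which carries the ethyl group, and C2 is double-bonded to C7. C7 is joined to C6, so the ring closes. This is a five-membered ring, and neither end of its double bond touches the carbonyl carbon.

The change is written as `CC[C:2]1=[CH:7][CH2:6][C:1](=[O:9])[C@@H:4]1C>>CC/[C:2]([CH:7]=[CH2:6])=[CH:4]/C.[C-:1]#[O+:9]`. Both ring bonds to the carbonyl carbon go: C6-C1 breaks and C4-C1 breaks, and C1 leaves with O9 as carbon monoxide. C6-C7 rises to a double bond, C2-C4 rises to a double bond, C1-O9 rises to a triple bond, and C7-C2 drops to a single bond. What remains is a diene with the ethyl group on C2 and the methyl group on C4.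

The two paths make and break the same bonds. They part only in the geometry of the double bond between C2 and C4. The Z-alkene path ends in `C=C/C(=C\C)CC` and the E-alkene path ends in `C=C/C(=C/C)CC`, each with carbon monoxide beside it.

The forecaster reasoned that the two paths would be two senses of one motion. It reasoned that C4 and C6 would rotate as the new double bonds built up. The forecaster thought that C6 would add nothing to the choice because it held only hydrogens. The forecaster judged that the single methyl group on C4 would decide everything. A methyl swinging outward should give the E-alkene. A methyl swinging inward should give the Z-alkene, and the forecaster mistakenly thought that this methyl would press against the hydrogen on C7 at the transition state, though that hydrogen points outward and the methyl swings towards C6. From that premise, the forecaster argued that the Z-alkene would keep the contact with the hydrogen on C7 in the product and that both arguments would point the same way. The forecaster expected that the E-alkene path would have the lower barrier. The forecaster expected that a single methyl group would open a clear gap between the two barriers and that the gap would not be very large.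

The level is ωB97M-V/def2-TZVP//B3LYP-D3(BJ)/def2-SVP in the gas phase and the energies are given in electronic energy, unless something else is named; a barrier is counted from the reactant at its lowest located minimum. The blind forecast that the E-alkene path would have the lower barrier holds: the barrier in electronic energy above the reactant at its lowest located minimum at ωB97M-V/def2-TZVP//B3LYP-D3(BJ)/def2-SVP in the gas phase on the Z-alkene path, 60.6 kcal/mol, is higher than that on the E-alkene path, 56.2 kcal/mol. As for the size of the gap, the blind forecast of 3.0 kcal/mol for the gap by which the E-alkene path would lie below the other, both barriers taken in electronic energy above the reactant at its lowest located minimum at ωB97M-V/def2-TZVP//B3LYP-D3(BJ)/def2-SVP in the gas phase, came out 1.4 kcal/mol too small, which counts as a hit. Set side by side, the barrier in electronic energy above the reactant at its lowest located minimum at ωB97M-V/def2-TZVP//B3LYP-D3(BJ)/def2-SVP in the gas phase of the Z-alkene path lies 4.4 kcal/mol above that of the E-alkene path. The E-alkene path is favoured over the Z-alkene path, of the paths computed.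

How do the two product sides compare? Between them, the reaction energy in electronic energy between the separate, relaxed molecules of the two sides at ωB97M-V/def2-TZVP//B3LYP-D3(BJ)/def2-SVP in the gas phase on the E-alkene path, 25.8 kcal/mol, and that on the Z-alkene path, 26.7 kcal/mol, are about the same. What about the method used for the geometries? A second pair of barriers stands beside the first: the barrier in electronic energy above the reactant at its lowest located minimum at B3LYP-D3(BJ)/def2-SVP in the gas phase on the E-alkene path, 53.3 kcal/mol, is lower than that on the Z-alkene path, 57.4 kcal/mol.

What do the two transition states look like? The comparison now moves to the two bonds to C1 that break. The charges are IAO charges and the bond orders are of Wiberg's kind, in the IAO basis, at B3LYP-D3(BJ)/def2-SVP. The two saddle points have common ground: the two paths are about the same in the C4-C1 distance, the charge on C6, the charge on C4 and the charge on C1, all at the transition state. On the E-alkene path the saddle point has lengths of 2.12 Å for C6-C1 and 2.11 Å for C4-C1 at the E-alkene transition state. At the E-alkene transition state, C6-C1 and C4-C1 are about equally far along, and the E-alkene transition state is central. Turning to the Z-alkene path, C6-C1 at the Z-alkene transition state, 2.22 Å, is longer than C4-C1, 2.08 Å, and the Z-alkene transition state is late. Across the pair, C6-C1 at the Z-alkene transition state, 2.22 Å, is longer than that bond at the E-alkene transition state, 2.12 Å.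

Does the C6-C1 distance at the transition state go along with the barrier here?

In this pair the lower barrier in electronic energy above the reactant at its lowest located minimum at ωB97M-V/def2-TZVP//B3LYP-D3(BJ)/def2-SVP in the gas phase goes with the shorter C6-C1 distance at the transition state.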